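Which bonds have to be made and which broken, by their atom labels, in `C=N[NH:7]C.C[CH2:5][CH:6]=O>>C[CH3:5].C=N[N:7](C)[CH:6]=O`? The class of this step gathers steps that start from two molecules, drawn from a public data set and recomputed alike, in each of which, as here, a carbon-hydrogen bond forms, a carbon-nitrogen bond forms, a carbon-carbon bond breaks and a hydrogen-nitrogen bond breaks. The class takes in which changing bonds share an atom and leaves out all else in a structure; in size the members go up to 10 non-hydrogen atoms.

What are the two molecules? One, `C=N[NH:7]C`, is a short open chain: a methylene carbon is doubly bonded to a nitrogen, and that nitrogen is singly bonded to N7. N7 carries a methyl group and H7. The other, `C[CH2:5][CH:6]=O`, is propanal. C6 is its aldehyde carbon, with a double bond to oxygen and one hydrogen of its own. C5 is the methylene carbon between C6 and a methyl group, and it bears two hydrogens.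

Which atoms exchange partners? H7 leaves N7 for C5: N7-H7 breaks and C5-H7 forms. C6 leaves C5 for N7: C5-C6 breaks and C6-N7 forms. At the saddle point the reacting atoms H7, N7, C6 and C5 form a ring of four atoms.

What is new in the products? In `C[CH3:5]`, which is ethane, C5 bears the former H7 where it bore C6. In `C=N[N:7](C)[CH:6]=O`, N7 bears a formyl group, made of C6 with its oxygen and hydrogen, where it bore H7.

Gas phase, electronic energies, barriers from the separated molecules; the geometries come from B3LYP-D3(BJ)/def2-SVP.

This step's barrier is 63.3 kcal/mol at B3LYP-D3(BJ)/def2-SVP and 68.7 kcal/mol at ωB97M-V/def2-TZVP: it moves by +5.4 kcal/mol. The 90 steps of its class computed alike show +7.3 kcal/mol in the median for that change, eight of ten between +3.6 kcal/mol and +8.7 kcal/mol: this step lies inside that span. An estimate for a next step of the class computed alike: its barrier at B3LYP-D3(BJ)/def2-SVP and the class's median on top, 3.7 kcal/mol either way, for the barrier at ωB97M-V/def2-TZVP; eight of ten or more of the counted steps bear that out. If nothing is added, this step's barrier at B3LYP-D3(BJ)/def2-SVP is 5.4 kcal/mol off the one at ωB97M-V/def2-TZVP; adding the median gives 70.6 kcal/mol and leaves 1.9 kcal/mol: within the allowance. The 90 steps counted include this step.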